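Start with what hangs on the reacting atoms in `CS[c:4]1o[cH:1][cH:6][cH:3]1.CO/[CH:8]=[CH:7]/C#N>>CO[C@H:8]1[C@H:1]2O[C@:4](SC)([CH:3]=[CH:6]2)[C@@H:7]1C#N`. As drawn, from left to right, this step is a Diels-Alder reaction.

The left partner, `CS[c:4]1[cH:3][cH:6][cH:1]o1`, is a furan with a methylthio group on C4. C4 is one of the two ring carbons bonded to the ring oxygen. The other one is C1, which carries a hydrogen and no group. C3 and C6 lie between them, C3 next to C4 and C6 next to C1, each with one hydrogen. As drawn, C4-C3 and C6-C1 are double bonds and C3-C6 is single.

The right partner, `CO/[CH:8]=[CH:7]/C#N`, is a two-carbon alkene, C7 and C8, with one hydrogen on each carbon. C8 carries a methoxy group through its oxygen, and C7 carries the cyano group.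

Two bonds form. C4-C7 joins the sulfur-bearing ring carbon to the cyano-bearing alkene carbon, and C1-C8 joins the hydrogen-bearing ring carbon to the methoxy-bearing alkene carbon. C7-C8 drops to a single bond. In the furan, C4-C3 and C6-C1 drop to single bonds, and C3-C6 rises to a double bond. At the saddle point the reacting atoms form a ring of six atoms, and the shape is endo.

The product, `CO[C@H:8]1[C@@H:1]2[CH:6]=[CH:3][C@@:4](SC)(O2)[C@@H:7]1C#N`, has a new six-membered carbon ring, with the furan oxygen as a bridge between C1 and C4. C4 now bears no hydrogen: its four partners are sulfur, the bridging oxygen, C3 and C7.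

The geometries come from B3LYP-D3(BJ)/def2-SVP; the barriers, electronic energies in the gas phase, count from the separated molecules. This step's barrier reads 26.8 kcal/mol at M06-2X/def2-TZVP and 25.7 kcal/mol at ωB97M-V/def2-TZVP, a move by -1.1 kcal/mol. That move has a median of +0.7 kcal/mol in its class (3,831 steps computed alike) and runs from -0.2 kcal/mol to +1.2 kcal/mol in eight of ten: this step lies under the lower end of that span. The barrier at M06-2X/def2-TZVP with the class's median added came within 0.9 kcal/mol of the barrier at ωB97M-V/def2-TZVP in eight of ten or more of these steps: allow for as much on a next step of the class. Held against this step: the sum, 27.5 kcal/mol, lies 1.8 kcal/mol from the barrier at ωB97M-V/def2-TZVP, 25.7 kcal/mol: outside the allowance.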